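The forecaster saw the drawn structures, the list of bonds that change, and the level and medium of the calculation; it saw no energy, no length and no bond order. The step is `[O:1]=[C:2]([CH:8]=[C:7]=[NH:5])[NH2:4]>>[H]/[N:5]=[C:7](/[CH:8]=[C:2]=[O:1])[NH2:4]`. In the reactant `[NH:5]=[C:7]=[CH:8][C:2]([NH2:4])=[O:1]` the amino nitrogen N4 is bonded to the carbonyl carbon C2, and C2 is joined through the methine carbon C8 to C7, the middle carbon of the cumulated unit that ends in N5. In the product `[H]/[N:5]=[C:7](\[NH2:4])[CH:8]=[C:2]=[O:1]` the amino group stands on C7. N4-C7 forms and C2-N4 breaks, so the reacting atoms C2, C8, C7 and N4 close a ring of four atoms at the transition state.

The forecaster reasoned that the lone pair on N4 must reach across to C7 while the bond from N4 to C2 stretches. It reasoned that a shift through a four-membered arrangement should be costly, since the lone pair could overlap only poorly with both carbons at once. The conjugation of the amide was expected to be given up as the bond lengthens, and the cumulated unit would have to bend at C7. The forecaster thought that an addition-like character of the approach should take away some of this cost, and it expected a high barrier all the same. The forecaster judged the exchange of functional groups to be close to thermoneutral. On this ground it expected a transition state with a central position, in which the two partial bonds to N4 would be of like kind and of almost equal length. The breaking bond was expected to be the slightly longer of the two.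

For the geometry of the saddle point the calculation gives lengths of 1.91 Å for N4-C7 and 1.54 Å for C2-N4 at the transition state. The reference values of the two bonds are C2-N4 measuring 1.37 Å at the reactant end of the path and N4-C7 measuring 1.39 Å at the product end of the path. For the electronic side, by bond order is meant the Wiberg bond order in the IAO basis, by charge the IAO charge, at B3LYP-D3(BJ)/def2-SVP. The calculation gives a bond order of 0.46 for N4-C7 at the transition state and a bond order of 0.82 for C2-N4. Expressed as progress, on average the two forming and breaking bonds stand at 36% of their change in bond order. As for the course of the path, the path runs in two stages through a single transition state, with no minimum between them. The height of the saddle point is the remaining question, and for it the level is ωB97M-V/def2-TZVP//B3LYP-D3(BJ)/def2-SVP in the gas phase and the energies are given in electronic energy, unless something else is named; a barrier is counted from the minimum at the reactant end of the path. The calculation gives a barrier of 29.5 kcal/mol in electronic energy above the minimum at the reactant end of the path at ωB97M-V/def2-TZVP//B3LYP-D3(BJ)/def2-SVP in the gas phase. The two minima are separated by a reaction energy of 4.2 kcal/mol in electronic energy between the minima at the two ends of the path at ωB97M-V/def2-TZVP//B3LYP-D3(BJ)/def2-SVP in the gas phase. At this level the step lies further uphill than the forecaster's guess of close to thermoneutral.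

The verdicts go item by item. On the forming bond, the blind forecast of 1.86 Å for N4-C7 at the transition state came out 0.05 Å too short, which counts as a hit. On the breaking bond, the forecast of 1.92 Å for C2-N4 came out 0.38 Å too long. On the position along the path, the blind forecast that the transition state would be central does not hold: the transition state is early. On the energy, the blind forecast of 45.0 kcal/mol for the barrier in electronic energy above the minimum at the reactant end of the path at ωB97M-V/def2-TZVP//B3LYP-D3(BJ)/def2-SVP in the gas phase came out 15.5 kcal/mol too high.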